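Before trusting any number, what do the structures alone tell? At the reactant end there are two separate molecules, `C/[N:3]=[O+:6]\[CH2-:8]` and `O[CH3:2]`. In the first, a methyl-bearing nitrogen N3 is drawn doubly bonded to a positively charged oxygen O6, and O6 carries the formally negative methylene C8. In the second, C2 holds a hydroxyl group and the hydrogen H2. The product is a single chain, `C[NH:3][O:6][CH2:8][CH2:2]O`.

Comparing the two drawings gives the list of changes. C8-C2 forms, and this new bond joins the two molecules. N3-H2 forms. C2-H2 breaks. The atoms involved are C8, O6, N3, H2 and C2, so the reacting atoms close a ring of five at the transition state.

That much is bookkeeping. What has to be known next? Where do the atoms stand at the start of the stretch in which the bonds change, and what is the energy there? Where does the transition state lie on that stretch? How high is it? And how does the molecule look a little beyond the top?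

Two conventions have to be fixed, or the numbers mean nothing. On energies, barriers are counted from the complex of the two partners; unless something else is named they are given in electronic energy, in the gas phase, at B3LYP-D3(BJ)/def2-SVP. On the bonds, bond orders are Wiberg bond orders in the IAO basis and charges are IAO charges.

Now the start of the stretch. The things to look at are the gap between the two carbon atoms, the gap between nitrogen and the hydrogen it is to receive, and the bond by which methanol's carbon holds that hydrogen. The calculation gives that at 1% of the stretch of the path in which the bonds change the electronic energy at B3LYP-D3(BJ)/def2-SVP in the gas phase is 22.2 kcal/mol above the complex of the two partners, with C8-C2 at 2.63 Å (bond order 0.05), N3-H2 at 1.90 Å (0.05), C2-H2 at 1.10 Å (0.90).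

The next question is the location of the top. According to the calculation, the transition state comes at 37% of the stretch of the path in which the bonds change. A position on the stretch is one measure; the state of the bonds is another, and judged by how far the bond changes have come, the transition state is early. Is there any halt or second hump on the way? The calculation gives that the path has a single stage.

A sceptic then asks how each bond marks its own midpoint. For the link between the carbons, C8-C2 reaches half of its change at 45% of the stretch of the path in which the bonds change. For the bond to nitrogen, N3-H2 reaches half of its change at 40% of that stretch. For the bond being given up, C2-H2 reaches half of its change at 40% of that stretch.

What does the molecule look like past the top? The same three distances and bond orders are the things to inspect, with attention to where H2 now sits between C2 and N3. The calculation gives that at 50% of the stretch of the path in which the bonds change the electronic energy at B3LYP-D3(BJ)/def2-SVP in the gas phase is 27.3 kcal/mol above the complex of the two partners, with C8-C2 at 2.32 Å (bond order 0.61), N3-H2 at 1.10 Å (0.73), C2-H2 at 1.62 Å (0.20).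

There remains the height of the top itself, and whether one method alone is to be believed. The path's own level gives a barrier in electronic energy above the complex of the two partners at B3LYP-D3(BJ)/def2-SVP in the gas phase that comes to 38.0 kcal/mol. A second energy evaluation on the same geometries gives a barrier in electronic energy above the complex of the two partners at ωB97M-V/def2-TZVP//B3LYP-D3(BJ)/def2-SVP in the gas phase that comes to 34.7 kcal/mol.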